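`N1(C(c2c(cccn2)C1=O)=O)c1c[cH:7][c:9]([NH:6][C:8](=[O:5])[c:2]2[n:3](cc[n:4]2)C)cc1Cl`

Look first at what flanks the moving part. C8 is a carbonyl carbon that holds O5 and C2 of an imidazole ring, and in that ring N3 carries a methyl group while N4 stands bare on the other side of C2. N6 holds H6 and C9 of a benzene ring. Opposite N6, that ring carries the nitrogen of an imide ring fused to a pyridine ring, with a chlorine next door, and C7 is one of the two ring carbons beside C9, each of which keeps its hydrogen. Here is the whole molecule: `N1(C(c2c(cccn2)C1=O)=O)c1c[cH:7][c:9]([NH:6][C:8](=[O:5])[c:2]2[n:3](cc[n:4]2)C)cc1Cl`. You take C8-N6 as the moving part. What kind of motion is it? The motion is a turn about the carbon-nitrogen bond in an N-aryl amide. Which atoms trade places? The side of O5 is held by C9 at the outset and by H6 at the finish. OrbMol v2 (a neural network potential) yielded the structures and energies.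

The forecaster saw the kind of step, the drawing and a short note on the start, and no number. It reasoned that N6 donates its lone pair into the carbonyl, which gives C8-N6 partial double-bond character, and that the turn breaks this donation at the top, where the lone pair lies roughly in the carbonyl plane. The electron-poor aryl ring already competed for that lone pair and should weaken the bond somewhat, but the electron-poor imidazole made the carbonyl a better acceptor, so it settled on an ordinary anilide barrier or slightly more. It took the starting form as the favoured one, flat and conjugated, with H6 touching the lone pair on N4 and the hydrogen on C7 touching O5, and it added the loss of that contact to the barrier. At the finish it pictured H6 beside O5 and the aryl ring pushed against the imidazole, forced out of plane and losing conjugation. That form, it reasoned, carried the usual anilide penalty plus the price of the lost contact. It also expected C8-N6 to stretch toward a single bond at the top.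

Now set that reasoning beside the calculation. Barriers count from the starting form, as gas-phase electronic energy, except where stated. The rotation makes a climb of 21.0 kcal/mol in electronic energy to the saddle point, and the same step carries a free energy barrier of 20.0 kcal/mol at 298 K and one atmosphere (Grimme's treatment of low modes). The barrier is that of a single starting conformer. The forecast of 18.0 kcal/mol for the barrier in electronic energy came out 3.0 kcal/mol too low. The molecule then faces a return barrier of 12.1 kcal/mol in electronic energy. The end lies 8.9 kcal/mol above the start in electronic energy. In free energy at 298 K the end lies at 8.2 kcal/mol against the start. For the end minus the start in electronic energy the guess was 7.0 kcal/mol, 1.9 kcal/mol too low.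

What happens along the axis itself? C8-N6 reads 1.43 Å at the top, against 1.36 Å at the outset and 1.37 Å at the finish. For the axis at the transition state the forecast stood at 1.44 Å, 0.01 Å too long. How far does the amide turn? At the outset the dihedral angle O5-C8-N6-H6 is about 180°, at the top 73°, at the finish about 5°. The torsion angle O5-C8-N6-C9 passes from about 0° at the outset to -66° at the top and to about -165° at the finish. At the top C9 and H6 straddle the carbonyl plane and lean toward O5. What does N6 do meanwhile? The sum of the three bond angles at N6 is 360° at the outset, about 345° at the top and 359° at the finish. Only one of the two paths over the top was computed. Which other bonds take part? A turn about N6-C9 comes with the motion. The departure from flat about N6-C9 reads about 30° at the top, against about 0° at the outset and about 45° at the finish. The departure from flat about C2-C8 is about 0° at the outset, about 0° at the top and about 20° at the finish. And what becomes of the contact at N4? H6···N4 is 2.2 Å at the outset, 3.4 Å at the top and 3.9 Å at the finish. OrbMol v2 was fitted to ωB97M-V in def2-TZVPD.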